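Notes to self on the cycloaddition of `N#C[C:1]([CH:8]=[CH2:5])=[CH2:9]` with `CN1C(=O)[CH:3]=[CH:4]C1=O`, giving `CN1C(=O)[C@@H:3]2[CH2:5][CH:8]=[C:1](C#N)[CH2:9][C@@H:4]2C1=O`.

Start with what sits where. In the diene the cyano group stands on C1, an inner carbon. C1 is double-bonded to the methylene end C9 and single-bonded to C8, and C8 is double-bonded to the other methylene end, C5. In the other partner, C3 and C4 are the two alkene carbons of a five-membered imide ring. Each of them is attached to a carbonyl carbon, and the ring nitrogen carries a methyl group.

Reading the product against the reactants: C5-C3 forms and C9-C4 forms. C5-C8 drops to a single bond, C1-C9 drops to a single bond, and C3-C4 drops to a single bond. C8-C1 rises to a double bond, with the cyano group still on C1. At the saddle point the reacting atoms form a ring of six atoms, and the approach treated here is the exo one.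

A note on the two methylene ends: C9 hangs on the carbon with the cyano group, C5 on C8, which carries a hydrogen.

Questions to carry along. How high is the barrier at the level that produced the geometries? What do other levels give as single points on those geometries, and by how much does each differ from the geometry's own level?

Convention before any energy: what follows is electronic energy at B3LYP-D3(BJ)/def2-SVP in the gas phase wherever nothing else is named, with each barrier counted from the separated molecules.

For the geometry's own level, the optimised structures yield a barrier of 8.4 kcal/mol in electronic energy above the separated molecules at B3LYP-D3(BJ)/def2-SVP in the gas phase. The reaction energy there is a -49.9 kcal/mol reaction energy in electronic energy between the separate, relaxed molecules of the two sides at B3LYP-D3(BJ)/def2-SVP in the gas phase.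

Next, the level with the same basis set. The single points come out as a barrier of 18.2 kcal/mol in electronic energy above the separated molecules at B3LYP/def2-SVP//B3LYP-D3(BJ)/def2-SVP in the gas phase. As for the shift, going from B3LYP-D3(BJ)/def2-SVP to B3LYP/def2-SVP//B3LYP-D3(BJ)/def2-SVP, in electronic energy in the gas phase, raises the barrier, counted from the separated molecules, by 9.7 kcal/mol. The two sides of the reaction are separated by a -41.9 kcal/mol reaction energy in electronic energy between the separate, relaxed molecules of the two sides at B3LYP/def2-SVP//B3LYP-D3(BJ)/def2-SVP in the gas phase.

Then the third level. Here the calculation finds a barrier of 16.0 kcal/mol in electronic energy above the separated molecules at ωB97X-D/def2-TZVP//B3LYP-D3(BJ)/def2-SVP in the gas phase, and for the whole step a -50.4 kcal/mol reaction energy in electronic energy between the separate, relaxed molecules of the two sides at ωB97X-D/def2-TZVP//B3LYP-D3(BJ)/def2-SVP in the gas phase. Against the geometry's own level, going from B3LYP-D3(BJ)/def2-SVP to ωB97X-D/def2-TZVP//B3LYP-D3(BJ)/def2-SVP, in electronic energy in the gas phase, raises the barrier, counted from the separated molecules, by 7.6 kcal/mol.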